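Start with the groups on the reacting atoms in this reaction: `c1cncc(-[c:5]2nc[cH:3][n:6][n:8]2)c1.COC[C:7]#[CH:1]>>COC[c:7]1[cH:3]cn[c:5](-c2cccnc2)[cH:1]1.[N:6]#[N:8]`. What sits on them? C5 carries a pyridine ring, C7 carries a methoxymethyl group, and C3 and C1 each carry one hydrogen. The step drawn here, read from left to right, is a Diels-Alder reaction of a triazine or pyridazine with an alkyne in which dinitrogen leaves in the same kinetic step. From the saddle point the path followed at this level leads down to the aromatic ring and dinitrogen and passes the bicyclic adduct's geometry without stopping at a minimum.

What are you looking at on the left? The molecule `c1cncc(-[c:5]2nc[cH:3][n:6][n:8]2)c1` is a triazine, a six-membered ring of three carbon and three nitrogen atoms. Going round it from C5, you meet N8, N6, C3, an unlabelled carbon and an unlabelled nitrogen, which closes the ring back to C5. The pyridine ring on C5 is joined through a carbon with one further carbon between it and its own nitrogen. And the second molecule? The alkyne `[CH:1]#[C:7]COC` has C1 as its terminal carbon and C7 as its inner one, and the methoxymethyl group on C7 is a methylene carbon, an oxygen and a methyl carbon in a row.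

Now the right side. The molecule `COC[c:7]1[cH:3]cn[c:5](-c2cccnc2)[cH:1]1` has two pyridine rings joined by one bond, and `[N:6]#[N:8]` is dinitrogen, built from N6 and N8, which are neighbours in the triazine. Which bonds are new? C5-C1 forms, and C3-C7 forms. Which are gone? C5-N8 breaks, and N6-C3 breaks. In the new ring, C1 and C7 are neighbours, with C5 on the far side of C1 and C3 on the far side of C7. The unlabelled nitrogen of the triazine is the ring nitrogen of this new pyridine.

A reaction energy is the difference between the separate, relaxed molecules of the two sides; the comparison is of electronic energies in the gas phase; the geometries come from B3LYP-D3(BJ)/def2-SVP and stay the same at both levels. At B3LYP-D3(BJ)/def2-SVP this step's reaction energy is -99.6 kcal/mol; at B3LYP-D3(BJ)/def2-TZVP it is -98.6 kcal/mol: a shift of +1.0 kcal/mol. Over 156 counted steps of this class, shifts run from 0.0 kcal/mol to +1.7 kcal/mol in eight cases of ten, with a median of +1.0 kcal/mol; this step is among those counted and lies inside that span. For a further step in this class, the estimate of the reaction energy at B3LYP-D3(BJ)/def2-TZVP is the value at B3LYP-D3(BJ)/def2-SVP plus 1.0 kcal/mol, give or take 1.0 kcal/mol, as far as that span reaches from the median; the margin tells how well the one level can stand in for the other in this class, not how accurate either is. Worked on this step, -99.6 kcal/mol plus 1.0 kcal/mol makes -98.6 kcal/mol: the value at B3LYP-D3(BJ)/def2-TZVP, to the tenth.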